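Read the two reactants as drawn. In `Fc1ccc([C:8]#[N+:4][O-:3])cc1` the carbon C8 carries a para-fluorophenyl ring and is joined through N4, which bears a formal positive charge, to O3, which bears the negative one. In `CC/[CH:1]=[CH:5]/C=O` the double bond C1-C5 has an ethyl group on C1 and the aldehyde group on C5, placed trans to each other.

Which bonds must change? C8-C1 forms and O3-C5 forms, while C1-C5 drops to a single bond and C8-N4 drops to a double bond. The outcome is `CC[C@@H:1]1[C:8](c2ccc(F)cc2)=[N:4][O:3][C@H:5]1C=O`, in which C1, C8, N4, O3 and C5 make up a five-membered ring, with the aldehyde group on the carbon next to oxygen.

How high would one put the climb from the structures alone? The forecaster reasoned that the aldehyde group and the fluorinated aryl group give only a moderate electronic pairing of the partners. It thought that the aryl group at C8 and the ethyl group at C1 should push the barrier somewhat above that of an unsubstituted case. Additions of this kind were still expected to go easily.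

What of the energy released? The forecaster argued that two pi bonds are traded for two sigma bonds and that the linear three-atom unit relaxes. It expected this gain to be offset in part by the lost conjugation of the enal and by the closing of the ring.

A convention is needed now: energies are given in electronic energy at ωB97M-V/def2-TZVP//B3LYP-D3(BJ)/def2-SVP in the gas phase, unless something else is named, and a barrier is counted from the separated molecules. For the saddle point, whose reacting atoms form a ring of five atoms with the enal s-cis, the calculation finds a barrier of 13.2 kcal/mol in electronic energy above the separated molecules at ωB97M-V/def2-TZVP//B3LYP-D3(BJ)/def2-SVP in the gas phase. The blind forecast of 13.0 kcal/mol for the barrier in electronic energy above the separated molecules at ωB97M-V/def2-TZVP//B3LYP-D3(BJ)/def2-SVP in the gas phase was 0.2 kcal/mol too low, which counts as a hit. On the energy of the whole step, the blind forecast of -42.0 kcal/mol for the reaction energy in electronic energy between the separate, relaxed molecules of the two sides at ωB97M-V/def2-TZVP//B3LYP-D3(BJ)/def2-SVP in the gas phase was 4.0 kcal/mol too high.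

What do vibrations do to this number? Going from electronic energy to electronic energy with zero-point energy at B3LYP-D3(BJ)/def2-SVP in the gas phase moves the barrier, counted from the separated molecules, by 0.8 kcal/mol, which counts as about the same. Next comes the thermal step: going from electronic energy to enthalpy at B3LYP-D3(BJ)/def2-SVP in the gas phase moves the barrier, counted from the separated molecules, by 0.5 kcal/mol, which counts as about the same.

What does the free energy look like? In the harmonic treatment the same saddle point shows a barrier of 26.1 kcal/mol in free energy (harmonic, 1 atm) above the separated molecules at ωB97M-V/def2-TZVP//B3LYP-D3(BJ)/def2-SVP in the gas phase.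

How are soft vibrations handled? In the treatment after Grimme each vibration's entropy is placed between that of a harmonic oscillator and that of a free rotor, closer to the rotor the softer the vibration, while zero-point energy and enthalpy stay harmonic. With it the optimised structures yield a barrier of 27.3 kcal/mol in free energy (low modes after Grimme, 1 atm) above the separated molecules at ωB97M-V/def2-TZVP//B3LYP-D3(BJ)/def2-SVP in the gas phase.

Which number belongs to the other standard state? With the same handling of the soft vibrations one obtains a barrier of 25.5 kcal/mol in free energy (low modes after Grimme, 1 M) above the separated molecules at ωB97M-V/def2-TZVP//B3LYP-D3(BJ)/def2-SVP in the gas phase.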